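In `CC[CH:8]=[N+:2]=[N-:7]` the diazo carbon C8 bears an ethyl group and one hydrogen, and N2 joins it to the terminal nitrogen N7. In `[CH:3]#[C:6]Cc1cccc([N+](=O)[O-])c1` the terminal alkyne carbon C3 bears a hydrogen, while C6 bears a methylene group attached to a benzene ring, with a nitro group at the meta position of that ring. The step as drawn is `CC[CH:8]=[N+:2]=[N-:7].O=[N+]([O-])c1cccc(C[C:6]#[CH:3])c1>>CC[C@@H:8]1[N:2]=[N:7][C:6](Cc2cccc([N+](=O)[O-])c2)=[CH:3]1`. The step drawn here, read from left to right, is a 1,3-dipolar cycloaddition of a diazo compound to an alkyne. Two bonds form, C8-C3 and N7-C6. C8-N2 drops to a single bond, and C3-C6 drops to a double bond. At the transition state the reacting atoms form a ring of five atoms.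

From the structures, the forecaster reasoned that the ethyl group would make C8 more nucleophilic. It thought that the methylene spacer would leave the nitro group only a weak inductive pull on the alkyne. The forecaster expected the alkyne to be a poorer partner than an activated one, and it reasoned that the alkyl group on the diazo compound would lower the barrier somewhat. For the overall energy change, the forecaster expected a release of energy from the two new sigma bonds, and it mistakenly reasoned that turning the triple bond into a stable double bond would add to that release, though losing a pi bond in itself costs energy.

The next question is how high the climb is. Unless something else is named, barriers are counted from the separated molecules and given in electronic energy, in the gas phase, at ωB97M-V/def2-TZVP//B3LYP-D3(BJ)/def2-SVP. On that footing, the calculation gives a barrier that comes to 12.3 kcal/mol above the separated molecules, in electronic energy at ωB97M-V/def2-TZVP//B3LYP-D3(BJ)/def2-SVP in the gas phase. The blind forecast of 12.0 kcal/mol for the barrier in electronic energy above the separated molecules at ωB97M-V/def2-TZVP//B3LYP-D3(BJ)/def2-SVP in the gas phase came out 0.3 kcal/mol too low, which counts as a hit.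

The separated molecules are one possible zero, and the complex of the two partners is another. Taken from that complex, the same saddle point has a barrier that comes to 19.5 kcal/mol above the complex of the two partners, in electronic energy at ωB97M-V/def2-TZVP//B3LYP-D3(BJ)/def2-SVP in the gas phase. The two zeros can also be compared on the level used for the geometries. Counted from the complex of the two partners the barrier in electronic energy at B3LYP-D3(BJ)/def2-SVP in the gas phase is 9.8 kcal/mol higher than counted from the separated molecules. The depth of the complex is no sharp number here: in a double-zeta basis close partners borrow each other's basis functions, and that lowers both the complex and the transition state by a few kcal/mol against the separated molecules.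

Now the geometries stay fixed and only the method for the energy changes. Side by side, the barrier in electronic energy above the separated molecules in the gas phase, always with the saddle point and the minima on both sides as optimised at B3LYP-D3(BJ)/def2-SVP, comes to 8.4 kcal/mol at B3LYP-D3(BJ)/def2-SVP, 15.0 kcal/mol at B3LYP/6-31G(d), 6.9 kcal/mol at B3LYP-D3(BJ)/6-31G(d), 11.2 kcal/mol at B3LYP-D3(BJ)/def2-TZVP and 12.3 kcal/mol at ωB97M-V/def2-TZVP. Measured from the geometry's own level, going from B3LYP-D3(BJ)/def2-SVP to B3LYP/6-31G(d)//B3LYP-D3(BJ)/def2-SVP, in electronic energy in the gas phase, raises the barrier, counted from the separated molecules, by 6.6 kcal/mol. Next, going from B3LYP-D3(BJ)/def2-SVP to B3LYP-D3(BJ)/6-31G(d)//B3LYP-D3(BJ)/def2-SVP, in electronic energy in the gas phase, lowers the barrier, counted from the separated molecules, by 1.5 kcal/mol, while going from B3LYP-D3(BJ)/def2-SVP to B3LYP-D3(BJ)/def2-TZVP//B3LYP-D3(BJ)/def2-SVP, in electronic energy in the gas phase, raises the barrier, counted from the separated molecules, by 2.8 kcal/mol.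

What remains is where the step leads. The path closes with a -52.9 kcal/mol reaction energy between the minima at the two ends of the path, in electronic energy at ωB97M-V/def2-TZVP//B3LYP-D3(BJ)/def2-SVP in the gas phase. The geometry's own level has a -47.8 kcal/mol reaction energy between the minima at the two ends of the path, in electronic energy at B3LYP-D3(BJ)/def2-SVP in the gas phase. The relaxed molecules give a -60.6 kcal/mol reaction energy between the separate, relaxed molecules of the two sides, in electronic energy at ωB97M-V/def2-TZVP//B3LYP-D3(BJ)/def2-SVP in the gas phase. The blind forecast of -55.0 kcal/mol for the reaction energy in electronic energy between the separate, relaxed molecules of the two sides at ωB97M-V/def2-TZVP//B3LYP-D3(BJ)/def2-SVP in the gas phase came out 5.6 kcal/mol too high.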